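`Fc1ccc([C@H:5]2[CH:8]=[CH:4][S:1]2)cc1>>Fc1ccc(/[CH:5]=[CH:8]/[CH:4]=[S:1])cc1`

`c1ccc(O[C@H:5]2[CH:8]=[CH:4][S:1]2)cc1>>c1ccc(O/[CH:5]=[CH:8]/[CH:4]=[S:1])cc1`

Each of the two reactions drawn here, read from left to right, is a four-electron ring opening of a 2H-thiete.

Same in the 4-fluorophenyl member and the phenoxy member: the reactant is a four-membered ring of one sulfur and three carbons. Going round it, S1 is bonded to C4, C4 to C8 by the ring's double bond, C8 to C5, and C5 back to S1. C4 and C8 carry one hydrogen each. C5 is the ring's one saturated atom, with one hydrogen and one further group on it, and it is a stereocentre as drawn. The drawn change is shared too. S1-C5 breaks, and the ring opens. No two atoms that stand apart in the reactant become bonded. S1-C4 rises to a double bond. C8-C5 rises to a double bond. C4-C8 drops to a single bond. The one thing that differs is the group on C5, an atom of the breaking bond. In the 4-fluorophenyl member, C5 is bonded to a carbon of a benzene ring that has fluorine on the opposite ring carbon. In the phenoxy member, C5 is bonded to an oxygen, and that oxygen is bonded to an unsubstituted benzene ring. Each product is an open chain with a thioaldehyde at C4, the group still on C5, and the C8-C5 double bond drawn trans.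

Every barrier below is an electronic energy in the gas phase; a gap is called only where it is larger than 1.0 kcal/mol; one set of geometries, from B3LYP-D3(BJ)/def2-SVP, serves both levels; for either member a barrier is the height above the reactant at its lowest located minimum. The 4-fluorophenyl member's barrier stands at 14.0 kcal/mol and the phenoxy member's at 7.8 kcal/mol at B3LYP-D3(BJ)/def2-SVP, a gap of 6.2 kcal/mol with the phenoxy member as the lower. The barriers at B3LYP-D3(BJ)/def2-TZVP are 13.7 kcal/mol for the 4-fluorophenyl member and 8.9 kcal/mol for the phenoxy member; between the two lies a gap of 4.8 kcal/mol, the phenoxy member being the lower. Set against B3LYP-D3(BJ)/def2-SVP, B3LYP-D3(BJ)/def2-TZVP moves the 4-fluorophenyl member's barrier by -0.3 kcal/mol and the phenoxy member's by +1.1 kcal/mol: the gap (the phenoxy member's barrier less the 4-fluorophenyl member's) goes from -6.2 kcal/mol to -4.8 kcal/mol and so moves by 1.4 kcal/mol. With 54 pairs of 45 reactions of this class counted, a barrier's move has a median size of 0.3 kcal/mol, a gap's move one of 0.3 kcal/mol, and eight of ten gaps move by no more than 0.6 kcal/mol; of the 37 pairs whose gap is called at B3LYP-D3(BJ)/def2-SVP, the order at B3LYP-D3(BJ)/def2-TZVP is the same in 34, the reverse in none and too close to call in 3; this pair is among those counted. With a further pair of the class in view, the gap at B3LYP-D3(BJ)/def2-SVP stands for the gap at B3LYP-D3(BJ)/def2-TZVP, give or take 0.6 kcal/mol in eight cases of ten; a barrier by itself moves by 0.3 kcal/mol in the median, no further than a gap (0.3 kcal/mol); the 0.6 kcal/mol comes from the spread of the gaps' moves and says nothing of the error of either level. Here the gap moves by 1.4 kcal/mol, which is beyond the allowance of 0.6 kcal/mol; the pair's order holds: the phenoxy member has the lower barrier at B3LYP-D3(BJ)/def2-SVP and at B3LYP-D3(BJ)/def2-TZVP.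

How often such an estimate holds was counted on some computed cases of the class; for further cases it may hold less often.

Outside that comparison, on the same geometries, the more reliable ωB97M-V/def2-TZVP gives barriers of 21.6 kcal/mol for the 4-fluorophenyl member and 14.4 kcal/mol for the phenoxy member.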